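Exam question: for the step `c1csc([C:2]#[N+:4][O-:9])c1.CC[C:1]#[CH:3]>>CC[c:1]1[c:2](-c2cccs2)[n:4][o:9][cH:3]1`, where does the transition state lie on the path, how high is the barrier, and how do the new bonds stand at points along the way?

The answer goes along the path from the reactant end to the product end, with the structures as its starting point. The reactant end holds two partners, `[O-:9][N+:4]#[C:2]c1cccs1` and `[CH:3]#[C:1]CC`, with no bond between them. The nitrile oxide has a thiophene ring on C2, a ring of five atoms with one sulfur among them, and a triple bond joins C2 to N4. N4 bears a formal positive charge, and O9, bonded to N4, bears a formal negative charge. In the alkyne, C1 carries an ethyl group, C3 carries a hydrogen, and a triple bond joins C1 to C3.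

The product as drawn, `CC[c:1]1[cH:3][o:9][n:4][c:2]1-c1cccs1`, holds a new ring of five atoms, running C1, C2, N4, O9, C3 and back to C1. Of these ring atoms, three come from the nitrile oxide, C2, N4 and O9, and two from the alkyne, C1 and C3. Every atom of both partners is found in the product. The ethyl group stays on C1, the thiophene ring on C2 and the hydrogen on C3. Two bonds form to close the ring: C2-C1 joins carbon to carbon, and O9-C3 joins oxygen to the terminal alkyne carbon.

As drawn, from left to right, this step is a 1,3-dipolar cycloaddition of a nitrile oxide to an alkyne.

For all that follows, energies are given in electronic energy at B3LYP-D3(BJ)/def2-SVP in the gas phase and a barrier is counted from the complex of the two partners, unless something else is named. Throughout, bond orders are Wiberg bond orders in the IAO basis.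

The atom pairs to watch along the path are C2 with C1 and O9 with C3. At 2% of the stretch of the path in which the bonds change, the electronic energy at B3LYP-D3(BJ)/def2-SVP in the gas phase is 12.1 kcal/mol above the complex of the two partners, with C2-C1 at 2.54 Å (bond order 0.07), O9-C3 at 2.49 Å (0.07).

Where does the transition state lie? The transition state comes at 26% of the stretch of the path in which the bonds change.

How high is the barrier? The calculation finds a barrier of 16.9 kcal/mol in electronic energy above the complex of the two partners at B3LYP-D3(BJ)/def2-SVP in the gas phase. Beside it stands a barrier of 19.5 kcal/mol in electronic energy above the complex of the two partners at ωB97M-V/def2-TZVP//B3LYP-D3(BJ)/def2-SVP in the gas phase.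

How far have the two forming bonds come at the transition state? At the transition state the two forming bonds stand, on average, at 20% of their change in bond order; under 40% counts as early and over 60% as late, so it is early; the per cent of the stretch measures something else, the place on the way.

The path has a single stage.

The atom pairs to watch again are C2 with C1 and O9 with C3. At 73% of the stretch of the path in which the bonds change, the electronic energy at B3LYP-D3(BJ)/def2-SVP in the gas phase is 22.5 kcal/mol below the complex of the two partners, with C2-C1 at 1.66 Å (bond order 0.95), O9-C3 at 1.80 Å (0.79). From the point at 73% of that stretch the energy has 50.6 kcal/mol yet to fall to the minimum at the product end of the path. The step has a reaction energy that comes to -73.1 kcal/mol in electronic energy between the minima at the two ends of the path at B3LYP-D3(BJ)/def2-SVP in the gas phase.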